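`O=c1o[cH:6][c:7](C(F)(F)F)[cH:8][cH:3]1.CC(C)(C)[C:1]#[CH:5]>>CC(C)(C)[C:1]1=[CH:5][C@H:6]2OC(=O)[C@@H:3]1[CH:8]=[C:7]2C(F)(F)F`

`O=c1o[cH:6][c:7](C(F)(F)F)[cH:8][cH:3]1.c1coc([C:1]#[CH:5])n1>>O=C1O[C@H:6]2[C:7](C(F)(F)F)=[CH:8][C@@H:3]1[C:1](c1ncco1)=[CH:5]2`

As drawn, from left to right, either reaction is a Diels-Alder reaction of a 2-pyrone with an alkyne.

The tert-butyl member and the oxazol-2-yl member differ at one position, the group on C1 of the alkyne. In the tert-butyl member, C1 is bonded to a quaternary carbon that carries three methyl groups. In the oxazol-2-yl member, C1 is bonded to a five-membered ring with one oxygen and one nitrogen, through the ring carbon that lies between those two atoms. The other alkyne carbon, C5, carries a hydrogen in both reactions. The pyrone is the same molecule in both: a six-membered lactone ring whose ring oxygen is bonded to C6 and whose carbonyl carbon is bonded to C3. The chain C3, C8, C7, C6 is the diene, and C7 carries a trifluoromethyl group. Two bonds form, C3-C1 and C6-C5, and none breaks as drawn. C1-C5, a triple bond in the alkyne, is a double bond in the product. C8-C7 rises to a double bond, while C3-C8 and C7-C6 drop to single bonds. The changed group sits on C1, an atom that gains a bond. Each product is a bridged bicyclic lactone with C3 and C6 as bridgeheads, linked by three two-atom bridges: C8-C7, C1-C5 and the lactone unit of carbonyl carbon and ring oxygen.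

No lower barrier is named where the two lie within 1.0 kcal/mol; either member's barrier starts from the separated molecules; the barriers are given at B3LYP-D3(BJ)/def2-SVP, in the gas phase, all of them; each structure is optimised at B3LYP-D3(BJ)/def2-SVP, and the harmonic frequencies are computed on it at the same level; zero-point-corrected means that the zero-point energy of the harmonic vibrations is added to the electronic energy. The barriers in electronic energy are 17.1 kcal/mol for the tert-butyl member and 15.7 kcal/mol for the oxazol-2-yl member; the oxazol-2-yl member's is the lower by 1.4 kcal/mol. The tert-butyl member comes to a barrier of 17.8 kcal/mol in the zero-point-corrected energy, the oxazol-2-yl member to one of 16.4 kcal/mol, a gap of 1.4 kcal/mol with the oxazol-2-yl member as the lower. The tert-butyl member's barrier moves by +0.7 kcal/mol from electronic energy to the zero-point-corrected energy, the oxazol-2-yl member's by +0.7 kcal/mol; the gap, the oxazol-2-yl member's barrier less the tert-butyl member's, stays at -1.4 kcal/mol: unchanged to the tenth. Taking the counted pairs of the class together, 533 pairs of 315 reactions, a gap moves by 0.2 kcal/mol in the median where a barrier moves by 0.7 kcal/mol (sizes alone), and by 0.3 kcal/mol or less in eight pairs of ten; counted over the 344 pairs whose gap is called in electronic energy: the same order in the zero-point-corrected energy in 336, the other order in none, too close to call in 8; the count takes in this pair too. If a further pair of this class is in question, the gap in electronic energy carries over to the zero-point-corrected energy as it is, within 0.3 kcal/mol in eight cases of ten; the barriers themselves move at least twice as far: 0.7 kcal/mol in the median against 0.2 kcal/mol; these numbers leave aside how near the harmonic treatment comes to the truth. With 0.0 kcal/mol, the move of this pair's gap lies within the allowance of 0.3 kcal/mol; and the order stands: the lower barrier is the oxazol-2-yl member's in electronic energy and in the zero-point-corrected energy.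

How often such an estimate holds was counted on some computed cases of the class; for further cases it may hold less often.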